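How high is the barrier of the step `COC/[CH:4]=[CH:8]/[CH:2]=[CH2:6].FC(F)C[CH:7]=[O:1]>>COC[C@H:4]1[CH:8]=[CH:2][CH2:6][C@@H:7](CC(F)F)[O:1]1`, how long are C6-C7 and C4-O1 at its transition state, and where on the path does that transition state lie?

The forecaster could see the structures, the bonds that change, the level and the medium, but it could see no number of the calculation. The step drawn here, read from left to right, is a hetero-Diels-Alder reaction of a diene with a heterodienophile. Partner A is `[CH2:6]=[CH:2]/[CH:8]=[CH:4]/COC`, which bears C2, C4, C6 and C8, and partner B is `[O:1]=[CH:7]CC(F)F`, which bears O1 and C7.

The structures can be read directly. Partner A carries a methoxymethyl group on C4, and its other end, C6, is an unsubstituted methylene end. In partner B, C7 is the aldehyde carbon, O1 is the carbonyl oxygen, and C7 bears a difluoroethyl chain. C6-C7 forms and C4-O1 forms, and the drawn product has a six-membered ring of O1, C4, C8, C2, C6 and C7. C2-C8 rises to a double bond. C6-C2 drops to a single bond, C8-C4 drops to a single bond, and C7-O1 drops to a single bond. The transition state in question is the endo one, and the reacting atoms form a ring of six atoms.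

The forecaster judged the electronic demand to be the normal one. It reasoned that the diene would be the electron-rich partner. The forecaster thought that C7 would be the electrophilic site, and it reasoned that the difluoromethyl group would make C7 more so. The unsubstituted terminus C6 should be the most nucleophilic end of the diene. The forecaster therefore expected C6-C7 to be well advanced at the transition state. It expected C4-O1 to be clearly longer. Oxygen should be a poorer partner for early bond formation in this polarity, the forecaster reasoned. The methoxymethyl group on C4 should also push that distance out.

For the barrier, the forecaster judged that a thermal reaction of an unactivated aliphatic aldehyde with a simple alkyl diene would be intrinsically slow. It expected the difluorinated chain to help a little by lowering the acceptor orbital of the aldehyde. Finally, the forecaster concluded that the transition state would be central, since C6-C7 should be fairly formed while C4-O1 would still be long.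

Now the calculation. The path runs in one stage, over a saddle point with a single imaginary frequency of 496i cm-1. The optimised structure at that saddle point has C6-C7 at 2.03 Å at the transition state. The forecast of 2.08 Å for C6-C7 came out 0.05 Å too long, which counts as a hit. The carbon-oxygen contact comes with C4-O1 at 2.10 Å. The forecast of 2.30 Å for C4-O1 came out 0.20 Å too long. The path ends with C6-C7 at 1.53 Å at the product end of the path and C4-O1 at 1.42 Å.

How far have the bonds come at the saddle point? By bond order is meant the Wiberg bond order in the IAO basis, by charge the IAO charge, at B3LYP-D3(BJ)/def2-SVP. The new bonds show C6-C7 with a bond order of 0.48 at the transition state and C4-O1 with a bond order of 0.30. The bonds of the diene skeleton show C2-C8 with a bond order of 1.42, C6-C2 with a bond order of 1.40 and C8-C4 with a bond order of 1.46. The carbonyl bond of partner B shows C7-O1 with a bond order of 1.44. Put as progress, C6-C7 has made 48% of its change in bond order, and C4-O1 has made 31% of its change in bond order. On average the two forming bonds stand at 40% of their change in bond order. The blind forecast that the transition state would be central does not hold: the saddle point is early. Turning to the imaginary mode, of the stretching of the two forming bonds in the imaginary mode, C6-C7 makes up 71%.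

Now the energies. Unless the sentence names something else, read every energy as electronic energy at PBE0-D3(BJ)/def2-SVP on geometries from B3LYP-D3(BJ)/def2-SVP in the gas phase and every barrier as measured from the separated molecules. Over the whole step there is a reaction energy of -38.5 kcal/mol between the separate, relaxed molecules of the two sides, in electronic energy at PBE0-D3(BJ)/def2-SVP//B3LYP-D3(BJ)/def2-SVP in the gas phase. Reaching the saddle point costs each partner energy, and the electronic distortion energy of partner A at B3LYP-D3(BJ)/def2-SVP in the gas phase, 25.4 kcal/mol, is larger than that of partner B, 17.2 kcal/mol. Against that stands an electronic interaction energy of -28.3 kcal/mol between the two distorted partners at the transition state at B3LYP-D3(BJ)/def2-SVP in the gas phase. The 25.4 kcal/mol of electronic energy to distort partner A, the 17.2 kcal/mol of electronic energy to distort partner B and the electronic interaction energy of -28.3 kcal/mol between them add up to the barrier of 14.3 kcal/mol in electronic energy above the separated molecules at B3LYP-D3(BJ)/def2-SVP in the gas phase. The step then has a barrier that comes to 13.2 kcal/mol above the separated molecules, in electronic energy at PBE0-D3(BJ)/def2-SVP//B3LYP-D3(BJ)/def2-SVP in the gas phase. The blind forecast of 23.0 kcal/mol for the barrier in electronic energy above the separated molecules at PBE0-D3(BJ)/def2-SVP//B3LYP-D3(BJ)/def2-SVP in the gas phase came out 9.8 kcal/mol too high. With the geometries unchanged, a better level, ωB97M-V/def2-TZVP, gives this step a barrier of 21.3 kcal/mol and a reaction energy of -30.7 kcal/mol.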